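`O=C1CC[N+:3](=[CH2:9])[N-:5]1.CC(C)(C)[C:8]#[CH:2]`

One change between the two structures: the tert-butyl group on C8 of the alkyne becomes a trimethylsilyl group, and everything else stays put. The tert-butyl member is drawn as `O=C1CC[N+:3](=[CH2:9])[N-:5]1.CC(C)(C)[C:8]#[CH:2]>>CC(C)(C)[C:8]1=[CH:2][N:5]2C(=O)CC[N:3]2[CH2:9]1` and the trimethylsilyl member as `O=C1CC[N+:3](=[CH2:9])[N-:5]1.C[Si](C)(C)[C:8]#[CH:2]>>C[Si](C)(C)[C:8]1=[CH:2][N:5]2C(=O)CC[N:3]2[CH2:9]1`. Both share the partner `[CH2:9]=[N+:3]1CCC(=O)[N-:5]1`, a ring in which N3 carries the positive charge and the methylene end C9, while N5, next to the carbonyl carbon, carries the negative charge.

Reading off the drawing, C9-C8 forms and N5-C2 forms, closing a new ring through C8, C2, N5, N3 and C9. C9-N3 drops to a single bond and C8-C2 drops to a double bond. So the swapped group sits right on an atom that gains a bond: C8 is one end of C9-C8, and C2, the alkyne carbon with the hydrogen, is its neighbour and one end of N5-C2.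

What does the swap do to the barrier? At the transition state, what happens at C9-C8, the bond on the substituted carbon, and what at N5-C2, one atom further off? What charge do C8 and C2 carry?

Energy convention for these notes: energies are given in electronic energy at ωB97M-V/def2-TZVP//B3LYP-D3(BJ)/def2-SVP in the gas phase and a barrier is counted from the separated molecules, unless something else is named. For the swap at C8, the calculation has it that from the tert-butyl member to the trimethylsilyl member the barrier in electronic energy above the separated molecules at ωB97M-V/def2-TZVP//B3LYP-D3(BJ)/def2-SVP in the gas phase goes down by 3.5 kcal/mol, from 11.3 kcal/mol to 7.8 kcal/mol.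

Now each member's transition state, with one convention for the rest of these notes: the charges are IAO charges and the bond orders are of Wiberg's kind, in the IAO basis, at B3LYP-D3(BJ)/def2-SVP. Where on the path? The transition state is early in both members.

The group stands on C8. The bond to ask about next is C9-C8. Here the two members are about the same in the C9-C8 distance, the charge on C9 and the charge on N5, all at the transition state. Then the other new bond, N5-C2: N5-C2 at the transition state of the trimethylsilyl member, 2.16 Å, is shorter than that bond at the transition state of the tert-butyl member, 2.22 Å. How evenly do the two new bonds change in the trimethylsilyl member? At the transition state of the trimethylsilyl member, C9-C8 and N5-C2 are about equally far along.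

Now the carbons of the former alkyne. At the group's own carbon, the charge on C8 at the transition state of the trimethylsilyl member, -0.39 e, is more negative than that at the transition state of the tert-butyl member, -0.09 e. At its neighbour, the charge on C2 at the transition state of the tert-butyl member, -0.19 e, is more negative than that at the transition state of the trimethylsilyl member, -0.14 e.

Where does the step end? For the two products, the calculation has it that the reaction energy in electronic energy between the separate, relaxed molecules of the two sides at ωB97M-V/def2-TZVP//B3LYP-D3(BJ)/def2-SVP in the gas phase for the trimethylsilyl member, -53.1 kcal/mol, is higher than that for the tert-butyl member, -58.1 kcal/mol. A second look at the two barriers: the barrier in electronic energy above the separated molecules at B3LYP-D3(BJ)/def2-SVP in the gas phase for the tert-butyl member, 7.2 kcal/mol, is higher than that for the trimethylsilyl member, 3.6 kcal/mol.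

And the N5-C2 distance at the transition state, does it go along with the barrier?

In this pair the lower barrier in electronic energy above the separated molecules at ωB97M-V/def2-TZVP//B3LYP-D3(BJ)/def2-SVP in the gas phase goes with the shorter N5-C2 distance at the transition state.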